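`CC(C)[C:9]1=[CH:1][CH:6]=[CH:2][C@H:5]1[B:8](C)C>>CC(C)[C:9]1=[CH:5][C@H:2]([B:8](C)C)[CH:6]=[CH:1]1`

`C[B:8](C)[C@H:5]1[CH:2]=[CH:6][CH:1]=[C:9]1Br>>C[B:8](C)[C@@H:2]1[CH:5]=[C:9](Br)[CH:1]=[CH:6]1`

Taken from left to right as drawn, each of the two reactions is a [1,5]-sigmatropic shift of a boryl group around a cyclopentadiene ring.

The single change between the two structures is the group on C9: an isopropyl group in the isopropyl member, a bromine atom in the bromo member. On the left-hand side of each reaction stands a cyclopentadiene ring with a dimethylboryl group on C5, the saturated ring carbon. On the right-hand side stands its isomer with the dimethylboryl group on C2, now the saturated ring carbon. In both members, B8-C2 forms and B8-C5 breaks. C5-C9 and C6-C1 each rise to a double bond, and C2-C6 and C1-C9 each drop to a single bond. On the left-hand side, C9 is bonded directly to C5, so the changed group sits next to an atom of the breaking B8-C5 bond. On the right-hand side, C5 stands between C9 and C2, so the changed group sits one ring atom away from the carbon of the new B8-C2 bond. C9 itself is an end of both C5-C9 and C1-C9, so on each side the group sits on an atom of those ring bonds.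

The same structures, those optimised at B3LYP-D3(BJ)/def2-SVP, are used at both levels; which member has the lower, that is the more negative, reaction energy is said only for differences above 1.0 kcal/mol; a reaction energy is, for both members, the difference between the reactant and the product, each at its lowest located minimum, left-hand side subtracted from right-hand side; what is compared throughout is the electronic reaction energy in the gas phase. At B3LYP-D3(BJ)/def2-SVP, 0.3 kcal/mol is computed as the reaction energy of the isopropyl member, 1.3 kcal/mol as that of the bromo member; with a difference of 1.0 kcal/mol no lower member is named. Taken at B3LYP-D3(BJ)/def2-TZVP, the reaction energy is 0.0 kcal/mol in the isopropyl member's case and 1.1 kcal/mol in the bromo member's, so that the isopropyl member lies 1.1 kcal/mol lower. The difference, the bromo member's reaction energy less the isopropyl member's, is what a formal exchange would cost or give: the bromo member's reaction forwards together with the isopropyl member's backwards. As the level changes, the isopropyl member's reaction energy shifts by -0.3 kcal/mol, the bromo member's by -0.2 kcal/mol; with its sign, the difference is +1.0 kcal/mol before and +1.1 kcal/mol after the change, 0.1 kcal/mol apart. From 53 reactions of this class 71 pairs were formed and counted: 0.2 kcal/mol is the median size of a difference's change, 0.3 kcal/mol that of a reaction energy's shift; in eight pairs out of ten the change is 0.6 kcal/mol or less; of 49 pairs with a lower member at B3LYP-D3(BJ)/def2-SVP, that member is still the lower at B3LYP-D3(BJ)/def2-TZVP in 46, the other one in none, and the call is too close in 3; the pairs counted for the class include this pair. On a further pair from this class, carry the difference at B3LYP-D3(BJ)/def2-SVP over unchanged; eight times out of ten the difference at B3LYP-D3(BJ)/def2-TZVP lies within 0.6 kcal/mol of that; of the 49 ranked pairs the ranking survives in 46; a difference changes by 0.2 kcal/mol in the median, a reaction energy on its own shifts by 0.3 kcal/mol: more, though not twice as much; what is measured is the change of level, not the error of either level. Carried over unchanged, this pair's difference would be off by 0.1 kcal/mol, within the 0.6 kcal/mol allowed; at B3LYP-D3(BJ)/def2-SVP no lower member can be named, while at B3LYP-D3(BJ)/def2-TZVP the isopropyl member lies lower.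

How often such an estimate holds was counted on some computed cases of the class; for further cases it may hold less often.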